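`C[CH2:7][OH:6].FC(F)(F)[C:9](c1ccccn1)=[O:2]`

Note to self: read the groups off the drawing before anything else. C7 carries a methyl group, O6 and H7, and O6 carries H6. C9 carries a trifluoromethyl group, a pyridine ring joined through the ring carbon next to its nitrogen, and the doubly bonded O2. The step as drawn is `C[CH2:7][OH:6].FC(F)(F)[C:9](c1ccccn1)=[O:2]>>C[CH:7]=[O:6].FC(F)(F)[C@H:9](c1ccccn1)[OH:2]`.

As drawn, from left to right, this step is an uncatalysed transfer of two hydrogens from an alcohol to a carbonyl group.

Reading the drawing across, H7-C7 breaks and H7-C9 forms, while O6-H6 breaks and H6-O2 forms. C7-O6 rises to a double bond and C9-O2 drops to a single bond.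

The forecaster reasoned that the two hydrogens must migrate in one motion with nothing metallic or acidic to assist. It expected such a transfer to be costly. The forecaster reasoned that the trifluoromethyl group would make C9 much more electrophilic and would lower the barrier to hydride attack. The pyridyl ring was expected to withdraw further. The barrier should then lie below that of a plain exchange between an alcohol and a ketone, and it should still be costly.

For the energy of reaction, the forecaster reasoned that oxidising a primary alcohol while reducing an unactivated ketone would be slightly uphill. It expected the trifluoromethyl group to destabilise the carbonyl form strongly relative to the alcohol. That effect should dominate and should make the exchange clearly exothermic.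

Now the height of the climb. For the energies, here the level is ωB97M-V/def2-TZVP//B3LYP-D3(BJ)/def2-SVP in the gas phase, energies are told in electronic energy and a barrier is measured from the separated molecules, save where something else is named. The calculation finds a barrier that comes to 24.9 kcal/mol above the separated molecules, in electronic energy at ωB97M-V/def2-TZVP//B3LYP-D3(BJ)/def2-SVP in the gas phase. The blind forecast of 32.0 kcal/mol for the barrier in electronic energy above the separated molecules at ωB97M-V/def2-TZVP//B3LYP-D3(BJ)/def2-SVP in the gas phase was 7.1 kcal/mol too high.

Now the methods, side by side. Level after level on the same structures (the saddle point and the minima on both sides, from B3LYP-D3(BJ)/def2-SVP), the barrier in electronic energy above the separated molecules in the gas phase reads 15.9 kcal/mol at B3LYP-D3(BJ)/def2-SVP, 13.5 kcal/mol at PBE0-D3(BJ)/def2-SVP, 18.7 kcal/mol at PBE0-D3(BJ)/def2-TZVP, 19.3 kcal/mol at ωB97X-D/def2-SVP and 24.9 kcal/mol at ωB97M-V/def2-TZVP. Each shift below starts from the level of the geometry. In electronic energy in the gas phase, the change from B3LYP-D3(BJ)/def2-SVP to PBE0-D3(BJ)/def2-SVP//B3LYP-D3(BJ)/def2-SVP lowers the barrier, counted from the separated molecules, by 2.4 kcal/mol. Next, in electronic energy in the gas phase, the change from B3LYP-D3(BJ)/def2-SVP to PBE0-D3(BJ)/def2-TZVP//B3LYP-D3(BJ)/def2-SVP raises the barrier, counted from the separated molecules, by 2.8 kcal/mol. Then, in electronic energy in the gas phase, the change from B3LYP-D3(BJ)/def2-SVP to ωB97X-D/def2-SVP//B3LYP-D3(BJ)/def2-SVP raises the barrier, counted from the separated molecules, by 3.4 kcal/mol.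

Last come the continuum media. For the polar entry, the barrier, counted from the separated molecules, rises by 2.8 kcal/mol on the way from the gas phase into a conductor-like polarizable continuum model of acetonitrile, at B3LYP-D3(BJ)/def2-SVP, in electronic energy. Alongside that, the barrier, counted from the separated molecules, rises by 2.2 kcal/mol on the way from the gas phase into the SMD (solvation model based on density) continuum model of acetonitrile, at B3LYP-D3(BJ)/def2-SVP, in electronic energy. The other solvent comes next: the barrier, counted from the separated molecules, rises by 1.6 kcal/mol on the way from the gas phase into a conductor-like polarizable continuum model of toluene, at B3LYP-D3(BJ)/def2-SVP, in electronic energy. Its second model completes the set: the barrier, counted from the separated molecules, rises by 1.4 kcal/mol on the way from the gas phase into the SMD (solvation model based on density) continuum model of toluene, at B3LYP-D3(BJ)/def2-SVP, in electronic energy.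

Now where the step leads. The path ends with a -7.9 kcal/mol reaction energy between the minima at the two ends of the path, in electronic energy at ωB97M-V/def2-TZVP//B3LYP-D3(BJ)/def2-SVP in the gas phase. The geometry's level has a -5.7 kcal/mol reaction energy between the minima at the two ends of the path, in electronic energy at B3LYP-D3(BJ)/def2-SVP in the gas phase. The separated molecules show a -9.3 kcal/mol reaction energy between the separate, relaxed molecules of the two sides, in electronic energy at ωB97M-V/def2-TZVP//B3LYP-D3(BJ)/def2-SVP in the gas phase. The blind forecast of -8.0 kcal/mol for the reaction energy in electronic energy between the separate, relaxed molecules of the two sides at ωB97M-V/def2-TZVP//B3LYP-D3(BJ)/def2-SVP in the gas phase was 1.3 kcal/mol too high, which counts as a hit.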